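In `N#CC[C:1]1=[CH:5][C@@H:3](c2ccccc2)[N:9]=[N:6][CH2:8]1>>N#CC[C:1](/[CH:5]=[CH:3]/c1ccccc1)=[CH2:8].[N:9]#[N:6]`, the groups at the reacting atoms can be read directly from the drawing. C3 carries a phenyl group and one hydrogen and is a stereocentre, bonded to N9 on one side and to C5 on the other. C8 is a methylene carbon with two hydrogens, bonded to N6 and to C1. C1 carries a cyanomethyl group, whose methylene carbon links the cyano group to the ring, and C5 carries one hydrogen. Neither nitrogen atom bears a substituent beyond its ring neighbours. The reactant is one six-membered ring of four carbon atoms and two nitrogen atoms, with one carbon-carbon double bond and one nitrogen-nitrogen double bond. In the reaction C3-N9 breaks and C8-N6 breaks, the ring opens at these two places, and the two nitrogen atoms depart as dinitrogen, a separate molecule in which N6-N9 rises to a triple bond. In the open-chain product, C5-C1 drops to a single bond, C3-C5 rises to a double bond, drawn in the (E) form, and C1-C8 rises to a double bond. C8 is now the terminal methylene end of a diene, and the stereocentre at C3 is gone. Of this reaction's class 42 reactions are computed by us and summarised on a card (the numbers of one class's reactions, counted together); each is, as drawn, a retro-Diels-Alder loss of dinitrogen from a 3,6-dihydropyridazine to a diene; without exception they start from a 3,6-dihydropyridazine with groups beside nitrogen and on the double bond; of each the card counts the path that forms the new stereogenic double bond in the (E) form. Measured from the minimum at the reactant end of the path, every barrier here is an electronic energy at ωB97M-V/def2-TZVP//B3LYP-D3(BJ)/def2-SVP in the gas phase. The barriers on the card centre on a median of 12.5 kcal/mol and, for eight of ten, stay between 9.9 kcal/mol and 16.7 kcal/mol. Tried on its own members, each left out in turn, the median of the others misses the calculated barrier by 2.3 kcal/mol on the mean; 45% of these estimates lie within two kcal/mol. Without this reaction in the count the card's median, its estimate, is 12.6 kcal/mol. Computed for this reaction itself, the barrier is 10.5 kcal/mol. This barrier lies inside the span in which eight of ten of the card's barriers lie. The estimate stands 2.1 kcal/mol too high, which is about as large as the 2.3 kcal/mol that the card errs by on the mean. Of the two breaking bonds the card counts, in each reaction, the shorter and the longer; at the saddle point, the shorter breaking bond (C8-N6 here) spans 1.66 Å to 1.85 Å over the card's middle eight tenths, is estimated at 1.77 Å and calculated at 1.68 Å; the longer breaking bond (C3-N9 here) spans 1.85 Å to 1.96 Å over the card's middle eight tenths, is estimated at 1.89 Å and calculated at 1.93 Å.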